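The forecaster pictured a methylene carbon sliding from one end of a cyano group to the other. The structures say as much: `C[C@H]1CN1CC#N` becomes `[C-]#[N+]CN1C[C@@H]1C`, and in the labelled form `C[C@H]1CN1[CH2:6][C:4]#[N:1]>>C[C@H]1CN1[CH2:6][N+:1]#[C-:4]` only two bonds are involved. C6-C4 breaks. C6-N1 forms. The three reacting atoms make a ring of three at the saddle point, and the aziridine ring with its methyl group appears unchanged on both sides.

What would one need to know to guess the geometry of that ring? The forecaster reasoned that C6 would sit side-on to the cyano unit and hold a partial bond to each terminus. It thought that C6 would take on positive charge in this bridged arrangement. The neighbouring aziridine nitrogen was expected to feed its lone pair toward C6, so both partial bonds should be stretched. The forecaster assumed that this help would be weaker than from an open-chain amine. For the barrier, the forecaster argued that shifts of this type in simple nitriles should cost a great deal, and that the amine assistance would take something off. On the position of the saddle point, the forecaster reasoned that C6 would be almost equidistant from C4 and N1, so the transition state should be central.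

Now the calculation. How many stages does the path have? According to the calculation, the path has a single stage. Is the saddle point a proper one? It carries a single imaginary frequency of 435i cm-1. Which stretches make up this mode? The analysis says that of the stretching of the two forming and breaking bonds in the imaginary mode, C6-N1 makes up 53%, and that of the stretching of the two forming and breaking bonds in the imaginary mode, C6-C4 makes up 47%.

Where do the bonds begin and end? The calculation gives a C6-C4 distance of 1.47 Å at the reactant end of the path, and for the new bond a C6-N1 distance of 1.42 Å at the product end of the path. At the saddle point it finds C6-N1 at 1.88 Å and C6-C4 at 1.82 Å at the transition state.

How much bonding is left in these distances? A convention has to be fixed here: the charges are IAO charges and the bond orders are of Wiberg's kind, in the IAO basis, at B3LYP-D3(BJ)/def2-SVP. The calculation then gives a bond order of 0.42 for C6-N1 at the transition state and a bond order of 0.52 for C6-C4. On the average of both, the two forming and breaking bonds have made 46% of their change in bond order on average.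

Does C6 carry the charge that was pictured? The calculation puts -0.16 e on C6 at the reactant end of the path and then -0.02 e on C6 at the transition state. For the cyano carbon it gives 0.13 e on C4 at the reactant end of the path and -0.10 e on C4 at the transition state.

How high is the climb? Again a convention is needed: unless something else is named, an energy here is an electronic energy at M06-2X/def2-TZVP on geometries from B3LYP-D3(BJ)/def2-SVP in the gas phase, and a barrier is counted from the minimum at the reactant end of the path. The calculation yields a barrier of 56.6 kcal/mol in electronic energy above the minimum at the reactant end of the path at M06-2X/def2-TZVP//B3LYP-D3(BJ)/def2-SVP in the gas phase. The isonitrile end of the path is reached with a reaction energy of 18.3 kcal/mol in electronic energy between the minima at the two ends of the path at M06-2X/def2-TZVP//B3LYP-D3(BJ)/def2-SVP in the gas phase.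

What became of each guess? On the forming bond: the blind forecast of 1.95 Å for C6-N1 at the transition state came out 0.07 Å too long, which counts as a hit. On the breaking bond: the forecast of 1.90 Å for C6-C4 came out 0.08 Å too long, which counts as a hit. On the place of the saddle point: the blind forecast that the transition state would be central holds: the saddle point is central. On the energy: the blind forecast of 55.0 kcal/mol for the barrier in electronic energy above the minimum at the reactant end of the path at M06-2X/def2-TZVP//B3LYP-D3(BJ)/def2-SVP in the gas phase came out 1.6 kcal/mol too low, which counts as a hit.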